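Notes to self on `CO/[CH:6]=[CH:5]/[CH:7]=[CH:8]/C.C[C:2]#[C:3]C#N>>CO[C@@H:6]1[CH:5]=[CH:7][C@H:8](C)[C:3](C#N)=[C:2]1C`. C6 carries a methoxy group and C8 a methyl group; on the other partner C3 carries a cyano group and C2 a methyl group. C5 and C7 carry only hydrogen.

As drawn, from left to right, this step is a Diels-Alder reaction with an alkyne as the dienophile.

Two bonds form, C8-C3 and C6-C2. C5-C7 rises to a double bond, C8-C7 and C5-C6 drop to single bonds, and C3-C2 goes from triple to double.

The forecaster reasoned that the methoxy group would make the diene electron-rich and that the cyano group would make the alkyne electron-poor. That polarization should ease the approach. Then it reasoned that joining C6 to C2 would line up the orbitals less favorably than the alternative. It thought that both open-chain partners would pay in entropy and distortion to reach a cyclic arrangement. The forecaster expected the poorer orbital pairing and that cost to lift the barrier somewhat. The forecaster reasoned that trading two pi bonds for two new carbon-carbon single bonds would give a negative reaction energy. It expected the product ring to cost nothing serious in return.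

Time for energies. What follows is electronic energy at ωB97M-V/def2-TZVP on geometries from B3LYP-D3(BJ)/def2-SVP in the gas phase, with each barrier counted from the separated molecules, wherever nothing else is named. At the transition state the reacting atoms form a ring of six atoms. The climb to that saddle point comes out as a barrier of 21.9 kcal/mol at ωB97M-V/def2-TZVP//B3LYP-D3(BJ)/def2-SVP in the gas phase, in electronic energy, above the separated molecules. The blind forecast of 25.0 kcal/mol for the barrier in electronic energy above the separated molecules at ωB97M-V/def2-TZVP//B3LYP-D3(BJ)/def2-SVP in the gas phase came out 3.1 kcal/mol too high.

Now the kind of energy, one step at a time. With the zero-point term included, the same saddle point stands at a barrier of 23.2 kcal/mol at ωB97M-V/def2-TZVP//B3LYP-D3(BJ)/def2-SVP in the gas phase, in electronic energy with zero-point energy, above the separated molecules. Then comes enthalpy, with a barrier of 22.5 kcal/mol at ωB97M-V/def2-TZVP//B3LYP-D3(BJ)/def2-SVP in the gas phase, in enthalpy, above the separated molecules. Free energy is next, with a barrier of 35.5 kcal/mol at ωB97M-V/def2-TZVP//B3LYP-D3(BJ)/def2-SVP in the gas phase, in free energy (harmonic, 1 atm), above the separated molecules.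

The treatment of low modes after Grimme places each vibration's entropy between that of a harmonic oscillator and that of a free rotor, closer to the rotor the softer the vibration, and leaves zero-point energy and enthalpy harmonic. That treatment delivers a barrier of 35.9 kcal/mol at ωB97M-V/def2-TZVP//B3LYP-D3(BJ)/def2-SVP in the gas phase, in free energy (low modes after Grimme, 1 atm), above the separated molecules. Switching the standard state in the harmonic treatment gives a barrier of 33.6 kcal/mol at ωB97M-V/def2-TZVP//B3LYP-D3(BJ)/def2-SVP in the gas phase, in free energy (harmonic, 1 M), above the separated molecules. The same standard state with Grimme's low modes gives a barrier of 34.0 kcal/mol at ωB97M-V/def2-TZVP//B3LYP-D3(BJ)/def2-SVP in the gas phase, in free energy (low modes after Grimme, 1 M), above the separated molecules.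

Everything so far counts from the separated molecules. The two partners also form a complex at the reactant end of the path. With that complex as the zero, the climb is a barrier of 23.5 kcal/mol at ωB97M-V/def2-TZVP//B3LYP-D3(BJ)/def2-SVP in the gas phase, in electronic energy, above the complex of the two partners. The same complex as zero gives a barrier of 25.8 kcal/mol at ωB97M-V/def2-TZVP//B3LYP-D3(BJ)/def2-SVP in the gas phase, in free energy (low modes after Grimme, 1 M), above the complex of the two partners. Counted from the complex of the two partners the barrier in electronic energy at B3LYP-D3(BJ)/def2-SVP in the gas phase is 3.8 kcal/mol higher than counted from the separated molecules. One caution: in a basis of this size each partner borrows the other's basis functions once the two are close, which lowers the complex and the transition state by a few kcal/mol against the separated molecules (basis-set superposition).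

Now where the step leads. The path spans a -51.2 kcal/mol reaction energy at B3LYP-D3(BJ)/def2-SVP in the gas phase, in electronic energy, between the minima at the two ends of the path. It also carries a -56.7 kcal/mol reaction energy at ωB97M-V/def2-TZVP//B3LYP-D3(BJ)/def2-SVP in the gas phase, in electronic energy, between the minima at the two ends of the path. The two sides show a -58.4 kcal/mol reaction energy at ωB97M-V/def2-TZVP//B3LYP-D3(BJ)/def2-SVP in the gas phase, in electronic energy, between the separate, relaxed molecules of the two sides. On the overall energy of the step, the blind forecast of -52.0 kcal/mol for the reaction energy in electronic energy between the separate, relaxed molecules of the two sides at ωB97M-V/def2-TZVP//B3LYP-D3(BJ)/def2-SVP in the gas phase came out 6.4 kcal/mol too high.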